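`CC(C)(C)[C:1]1([C:8](=O)[N:7]=[N+:2]=[N-:4])CCC1>>CC(C)(C)[C:1]1([N:7]=[C:8]=O)CCC1.[N:2]#[N:4]`

`O=[C:8]([N:7]=[N+:2]=[N-:4])[C:1]1(c2ccncc2)CCC1>>[N:4]#[N:2].O=[C:8]=[N:7][C:1]1(c2ccncc2)CCC1`

One class holds both reactions shown: taken from left to right as drawn, either one is a Curtius rearrangement.

The tert-butyl member and the 4-pyridyl member share one frame: each left-hand side is a single molecule built on a four-membered carbon ring. One ring carbon, C1, carries an acyl azide: the carbonyl carbon C8 is bonded to C1, and the nitrogen chain N7, N2, N4 is attached to C8 through N7. Each right-hand side is two molecules: an isocyanate on C1, and dinitrogen made up of N2 and N4.

The bond changes are alike in both members. The new bond is C1-N7, which puts N7 directly on the ring carbon. C1-C8 and N7-N2 are gone. C8-N7 rises to a double bond, and C8 is now the central carbon of the isocyanate, between N7 and its oxygen. N2-N4, drawn double on the left, is a triple bond on the right.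

The one group that differs also stands on C1. In the tert-butyl member, C1 bears a tert-butyl group, attached through its central carbon. In the 4-pyridyl member, C1 bears a 4-pyridyl group, attached through the ring carbon opposite the pyridine nitrogen. In both members the group sits on an atom whose bonds change. Its neighbour on C1 is C8 on the left-hand side and N7 on the right-hand side.

The four reaction energies are electronic energies, computed at B3LYP-D3(BJ)/def2-SVP; right-hand side less left-hand side, taken between the separate, relaxed molecules of the two sides: that is either member's reaction energy; two reaction energies within 1.0 kcal/mol of each other are too close to call; otherwise the more negative one is named as the lower; structures are not part of the comparison: reactants and products are the gas-phase ones in both media.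

The tert-butyl member's reaction energy in the gas phase amounts to -47.2 kcal/mol, the 4-pyridyl member's to -43.5 kcal/mol; the difference comes to 3.7 kcal/mol, and the lower value belongs to the tert-butyl member.

Taken in a conductor-like polarizable continuum model of acetonitrile, the reaction energy is -46.5 kcal/mol in the tert-butyl member's case and -43.1 kcal/mol in the 4-pyridyl member's; the two differ by 3.4 kcal/mol, with the tert-butyl member the lower.

The difference, the 4-pyridyl member's reaction energy less the tert-butyl member's, is itself a reaction energy: that of a formal exchange, the 4-pyridyl member's reaction run forwards and the tert-butyl member's run backwards.

Between the gas phase and the conductor-like model of acetonitrile the shifts in reaction energy are +0.7 kcal/mol for the tert-butyl member, +0.4 kcal/mol for the 4-pyridyl member; the difference was +3.7 kcal/mol and becomes +3.4 kcal/mol: a change of 0.3 kcal/mol.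

From 203 reactions of this class 297 pairs were formed and counted: one reaction energy shifts by 0.6 kcal/mol and a pair's difference by 0.4 kcal/mol (median sizes); in eight pairs out of ten the difference changes by 0.9 kcal/mol at most; of 148 pairs with a lower member in the gas phase, that member is still the lower in the conductor-like model of acetonitrile in 124, the other one in none, and the call is too close in 24; that count includes this pair.

If a further pair from the class is to be judged, take the difference in the conductor-like model of acetonitrile to be its value in the gas phase: within 0.9 kcal/mol of that value eight times out of ten; in 124 of the 148 ranked pairs the lower member stays the same; single reaction energies are shifted more, but less than twice as much: 0.6 kcal/mol against 0.4 kcal/mol in the median; the counts compare one setting with the other and give no verdict on the continuum model.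

This pair's own difference changes by 0.3 kcal/mol between the two settings, within the rule's 0.9 kcal/mol; in the gas phase as in the conductor-like model of acetonitrile, the lower reaction energy belongs to the tert-butyl member.

How often such an estimate holds was counted on some computed cases of the class; for further cases it may hold less often.

For steps of this kind the more reliable ωB97M-V/def2-TZVP puts the gas-phase reaction energy about 9 kcal/mol lower than B3LYP-D3(BJ)/def2-SVP does.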